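What sits on the reacting atoms? In `[O:1]=[C:9]=[CH:2][C:5](=[O:4])Oc1ccccc1` the ketene carbon C9 carries O1 and is joined to C2, and C2 is joined to C5, the carbon of an ester group. The phenoxy group stands on C5 through its own oxygen, and O4 is the carbonyl oxygen of that ester group. In `[CH:3]#[C:8]C` the methyl group stands on C8, while C3 is the terminal carbon and carries a hydrogen.

Which bonds have to change? Drawn with labels, the step is `c1ccc(O[C:5]([CH:2]=[C:9]=[O:1])=[O:4])cc1.C[C:8]#[CH:3]>>C[c:8]1[o:4][c:5](Oc2ccccc2)[cH:2][c:9](=[O:1])[cH:3]1`. The step drawn here, read from left to right, is a [4+2] cycloaddition of an alpha-oxoketene with an alkyne to a 4H-pyran-4-one. Two bonds form, O4-C8 and C9-C3, and a six-membered ring closes with the phenoxy group outside it. C5-C2 rises to a double bond, while O4-C5 and C2-C9 drop to single bonds and C3-C8 drops from a triple to a double bond.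

How high should the climb be? The forecaster reasoned that the alkyne was only weakly activated. It expected O4 to engage a stiff triple bond, and it judged that the barrier would not be low. And how much energy should the step release? The forecaster reasoned that a ketene pi bond and an alkyne pi bond would give way to two new single bonds. It expected the new ring to add its own stabilisation, and it guessed a strongly negative reaction energy.

Before any number, a sceptic must ask which energy is meant and from what zero. What follows is electronic energy at ωB97M-V/def2-TZVP on geometries from B3LYP-D3(BJ)/def2-SVP in the gas phase wherever nothing else is named, with each barrier counted from the separated molecules. The calculation arrives at a 21.3 kcal/mol barrier in electronic energy above the separated molecules at ωB97M-V/def2-TZVP//B3LYP-D3(BJ)/def2-SVP in the gas phase. The blind forecast of 26.0 kcal/mol for the barrier in electronic energy above the separated molecules at ωB97M-V/def2-TZVP//B3LYP-D3(BJ)/def2-SVP in the gas phase came out 4.7 kcal/mol too high.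

Does a bare electronic energy tell all that has to be known? Zero-point energy brings a 22.1 kcal/mol barrier in electronic energy with zero-point energy above the separated molecules at ωB97M-V/def2-TZVP//B3LYP-D3(BJ)/def2-SVP in the gas phase. Thermal terms bring a 21.5 kcal/mol barrier in enthalpy above the separated molecules at ωB97M-V/def2-TZVP//B3LYP-D3(BJ)/def2-SVP in the gas phase. The free energy of activation is the free-energy difference between the saddle point and the separated molecules at a stated temperature and standard state, the quantity on which a rate constant depends. Here the saddle point stands at a 33.5 kcal/mol barrier in free energy (harmonic, 1 atm) above the separated molecules at ωB97M-V/def2-TZVP//B3LYP-D3(BJ)/def2-SVP in the gas phase. With the low modes and the standard state both changed, the figure is a 32.1 kcal/mol barrier in free energy (low modes after Grimme, 1 M) above the separated molecules at ωB97M-V/def2-TZVP//B3LYP-D3(BJ)/def2-SVP in the gas phase.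

What happens if the structures stay and the method changes? Keeping the structures of the saddle point and of the minima on both sides as B3LYP-D3(BJ)/def2-SVP gave them, the barrier in electronic energy above the separated molecules in the gas phase is 13.8 kcal/mol at B3LYP-D3(BJ)/def2-SVP, 17.1 kcal/mol at B3LYP/6-31G(d), 11.9 kcal/mol at B3LYP-D3(BJ)/6-31G(d), 17.0 kcal/mol at B3LYP-D3(BJ)/def2-TZVP and 21.3 kcal/mol at ωB97M-V/def2-TZVP.

What of a surrounding medium? Going from the gas phase to the SMD (solvation model based on density) continuum model of acetonitrile at B3LYP-D3(BJ)/def2-SVP, in electronic energy, moves the barrier, counted from the separated molecules, by 0.1 kcal/mol, which counts as about the same. Going from the gas phase to the SMD (solvation model based on density) continuum model of toluene at B3LYP-D3(BJ)/def2-SVP, in electronic energy, moves the barrier, counted from the separated molecules, by 0.1 kcal/mol, which counts as about the same.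

Where does the step lead? The path shows a -40.4 kcal/mol reaction energy in electronic energy between the minima at the two ends of the path at ωB97M-V/def2-TZVP//B3LYP-D3(BJ)/def2-SVP in the gas phase. The step has a -46.2 kcal/mol reaction energy in electronic energy between the separate, relaxed molecules of the two sides at ωB97M-V/def2-TZVP//B3LYP-D3(BJ)/def2-SVP in the gas phase. The blind forecast of -68.0 kcal/mol for the reaction energy in electronic energy between the separate, relaxed molecules of the two sides at ωB97M-V/def2-TZVP//B3LYP-D3(BJ)/def2-SVP in the gas phase came out 21.8 kcal/mol too low.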